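`CC(C)[C:2]1=[CH:1][CH2:9][S:3](=O)(=O)[CH2:10][CH:4]=[C:7]1C>>CC(C)/[C:2](=[C:7](\C)[CH:4]=[CH2:10])[CH:1]=[CH2:9].O=[S:3]=O`

`C[C:7]1=[CH:4][CH2:10][S:3](=O)(=O)[CH2:9][CH:1]=[C:2]1c1ccc(F)cc1>>C/[C:7]([CH:4]=[CH2:10])=[C:2](\c1ccc(F)cc1)[CH:1]=[CH2:9].O=[S:3]=O`

Read from left to right, both reactions drawn here are of one class: each is a cheletropic loss of sulfur dioxide from a 2,7-dihydrothiepine 1,1-dioxide to a hexa-1,3,5-triene whose middle double bond is cis along the chain.

What stays the same in the isopropyl member and the 4-fluorophenyl member is the seven-membered ring, with its atom labels. Counting round the ring from S3, which carries two oxygen atoms, one meets the methylene carbon C9, then C1, C2, C7, C4 and the methylene carbon C10, and C10 is bonded to S3. The ring double bonds are C2-C1 and C4-C7, joined by the single bond C7-C2, and C7 carries a methyl group in both members. In both reactions two bonds break, C10-S3 and C9-S3, and no bond forms between atoms that were unbonded. Along the six-carbon chain that remains, C10-C4, C7-C2 and C1-C9 each rise to a double bond, while C4-C7 and C2-C1 each drop to a single bond. The one group that is changed stands on C2: an isopropyl group in the isopropyl member, a 4-fluorophenyl group in the 4-fluorophenyl member. Neither breaking bond ends on C2. The atom C2 belongs to C7-C2 and C2-C1, and it is joined through C1 to C9, which is bonded to S3 in the reactant. Each reaction gives sulfur dioxide and an open-chain triene, in which C7-C2 is the central double bond, bearing the methyl group and the changed group, with C4 and C1 each carrying a terminal methylene carbon.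

For either member a barrier is the height above the reactant at its lowest located minimum; no lower barrier is named where the two lie within 1.0 kcal/mol; the energies in both media rest on the geometries optimised in the gas phase; the kind of energy and the level stay the same throughout: electronic energy, at B3LYP-D3(BJ)/def2-SVP.

For the isopropyl member the barrier in the gas phase is 24.1 kcal/mol, for the 4-fluorophenyl member it is 22.9 kcal/mol; the gap is 1.2 kcal/mol, and the lower barrier is the 4-fluorophenyl member's.

The isopropyl member's barrier stands at 24.7 kcal/mol and the 4-fluorophenyl member's at 23.7 kcal/mol in a conductor-like polarizable continuum model of toluene: 1.0 kcal/mol apart, and so too close to call.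

Set against the gas phase, the conductor-like model of toluene moves the isopropyl member's barrier by +0.6 kcal/mol and the 4-fluorophenyl member's by +0.8 kcal/mol; the 4-fluorophenyl member's barrier less the isopropyl member's makes a gap of -1.2 kcal/mol before the change and of -1.0 kcal/mol after, a move of 0.2 kcal/mol.

Taking the counted pairs of the class together, 128 pairs of 92 reactions, barriers move by 0.7 kcal/mol in the median, gaps by 0.1 kcal/mol, each taken without its sign; in eight of ten pairs the gap moves by 0.3 kcal/mol at most; among the 67 pairs with a called gap in the gas phase the order is the same in the conductor-like model of toluene for 61, the other way round for none and too close to call for 6; this pair is one of those counted.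

Should a further pair of this class come up, what the gap is in the gas phase serves as the estimate in the conductor-like model of toluene, and eight of ten stay within 0.3 kcal/mol of that; the barriers themselves move at least twice as far: 0.7 kcal/mol in the median against 0.1 kcal/mol; what is counted is what the change of medium does to a pair's gap, not the error of the continuum model.

The gap of this pair moves by 0.2 kcal/mol, which lies within the 0.3 kcal/mol that covers eight cases of ten; the 4-fluorophenyl member has the lower barrier in the gas phase; in the conductor-like model of toluene the two are too close to call.

How often such an estimate holds was counted on some computed cases of the class; for further cases it may hold less often.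

Outside that comparison, on the same geometries, the more reliable ωB97M-V/def2-TZVP gives gas-phase barriers of 41.4 kcal/mol for the isopropyl member and 40.0 kcal/mol for the 4-fluorophenyl member.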